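`C[c:8]1[n:5][n:6](-c2cc(F)cc(F)c2)[c:9](=O)[o:2]1`

A methyl group sits on C8, a phenyl ring with two fluorine atoms sits on N6, and a carbonyl oxygen sits on C9 in the reaction `C[c:8]1[n:5][n:6](-c2cc(F)cc(F)c2)[c:9](=O)[o:2]1>>C[C:8]#[N+:5][N-:6]c1cc(F)cc(F)c1.O=[C:9]=[O:2]`. As drawn, from left to right, this step is a loss of carbon dioxide from a 1,3,4-oxadiazol-2(3H)-one to a nitrile imine.

What does the reactant hold? It is a single molecule with two rings, a five-membered heterocycle and a benzene ring. The heterocycle runs from C8 to N5, N6, C9 and O2 and back to C8. C8 bears the methyl group and has a double bond to N5. N5 carries no substituent. N6 has three single bonds: to N5, to C9 and to the fluorinated ring. C9 joins N6, O2 and its carbonyl oxygen, and O2 links C9 to C8. No atom of the reactant carries a formal charge.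

Which bonds break? Two do: C8-O2 and N6-C9. These two cuts open the heterocycle and divide it into two pieces, one holding C8, N5 and N6, the other holding C9 and O2.

Does any new link form between atoms? None does. Every bond of the products joins two atoms that are already bonded in the reactant.

What is new in the products? C9-O2 rises to a double bond, and C9 now bears two double bonds to oxygen, which makes carbon dioxide. In the other product, C8-N5 is a triple bond, N5 bears a positive formal charge and N6 a negative one. N5-N6 is drawn as a single line on both sides of the arrow.

The geometries come from B3LYP-D3(BJ)/def2-SVP; the barriers, electronic energies in the gas phase, count from the reactant at its lowest located minimum.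

At B3LYP-D3(BJ)/def2-SVP this step's barrier is 53.6 kcal/mol, at ωB97M-V/def2-TZVP 59.1 kcal/mol: a move by +5.5 kcal/mol.

That move has a median of +5.6 kcal/mol in its class (54 steps computed alike) and runs from +5.1 kcal/mol to +6.7 kcal/mol in eight of ten: this step lies inside that span.

Add the class's median to a barrier at B3LYP-D3(BJ)/def2-SVP: in eight of ten or more of these steps the sum lay within 1.1 kcal/mol of the barrier at ωB97M-V/def2-TZVP; on a next step of the class allow for as much.

On this step itself 53.6 kcal/mol with the median added gives 59.2 kcal/mol, 0.1 kcal/mol from the 59.1 kcal/mol at ωB97M-V/def2-TZVP: within that allowance; taken as it is, the barrier at B3LYP-D3(BJ)/def2-SVP misses that at ωB97M-V/def2-TZVP by 5.5 kcal/mol; this step is itself among the 54 steps counted.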